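Which bonds have to be made and broken in `C1CC([NH2+:5][BH3-:7])C1.C/[CH:1]=[N:3]/C>>C1CC([NH:5][BH2:7])C1.C[CH2:1][NH:3]C`? H5-N3 and H7-C1 form, while H5-N5 and B7-H7 break. As drawn, from left to right, this step is a transfer of two hydrogens from an amine borane to an imine. What do you see on the left side? The amine borane `[BH3-:7][NH2+:5]C1CCC1` has a four-membered carbon ring, and N5 stands on one of the ring carbons. N5 carries a formal plus charge and two hydrogens, one of them H5. It is bonded to B7, which carries a formal minus charge and three hydrogens, one of them H7. Now the partner: the imine `C/[CH:1]=[N:3]/C` has its double bond between C1 and N3. C1 bears a methyl group and one hydrogen, and N3 bears a methyl group and no hydrogen. What is new on the right? C1-N3 drops to a single bond. In the amine `C[CH2:1][NH:3]C`, C1 now bears two hydrogens and N3 bears the former H5. In `[BH2:7][NH:5]C1CCC1`, N5 bears one hydrogen, B7 bears two, and both formal charges are gone. Geometries from B3LYP-D3(BJ)/def2-SVP; on them electronic energies in the gas phase, barriers from the separated molecules. This step's barrier reads 6.3 kcal/mol at B3LYP-D3(BJ)/def2-SVP and 11.2 kcal/mol at B3LYP-D3(BJ)/def2-TZVP, a move by +4.9 kcal/mol. In its class 122 steps are computed alike, median move +4.6 kcal/mol; eight of ten moves range from +4.1 kcal/mol to +5.8 kcal/mol: this step lies inside that span. The B3LYP-D3(BJ)/def2-TZVP barrier of a next step computed alike is estimated from its B3LYP-D3(BJ)/def2-SVP barrier by adding the class's median, and 1.2 kcal/mol is the allowance: it held in eight of ten or more of these steps. Taken as it is, this step's barrier at B3LYP-D3(BJ)/def2-SVP misses the one at B3LYP-D3(BJ)/def2-TZVP by 4.9 kcal/mol; the sum with the median is 10.9 kcal/mol, 0.3 kcal/mol the distance left: within the allowance. This step is itself among the 122 steps counted.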